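When people quote "the barrier" for `O=[C:2]1[CH2:3][C:7](Cl)=[CH:1][CH2:8][O:6]1` losing carbon dioxide, which number do they mean?

Let us start with the drawing. The six-membered ring holds a carbonyl carbon, C2, with the ring oxygen O6 on one side and the methylene carbon C3 on the other. Chlorine sits on C7, next to C3, and C7 carries the ring double bond to C1. The second methylene carbon, C8, links C1 to O6. To reach carbon dioxide and the chlorinated diene, C3-C2 breaks and C8-O6 breaks, while C3-C7, C1-C8 and O6-C2 each rise to a double bond and C7-C1 drops to a single bond.

Now for a forecast made from the structures alone. The forecaster reasoned that two strong sigma bonds would be largely broken before the new pi system and carbon dioxide could repay the cost. It expected the very stable carbon dioxide to lower the barrier. The chlorine on C7 should be a spectator with little effect on the barrier. The forecaster expected the products to lie below the reactant, since forming carbon dioxide and a conjugated diene should release energy.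

To put a number on any of this, one convention comes first: what follows is electronic energy at ωB97M-V/def2-TZVP on geometries from B3LYP-D3(BJ)/def2-SVP in the gas phase wherever nothing else is named, with each barrier counted from the reactant at its lowest located minimum. For this step, the calculation finds a 44.8 kcal/mol barrier in electronic energy above the reactant at its lowest located minimum at ωB97M-V/def2-TZVP//B3LYP-D3(BJ)/def2-SVP in the gas phase. The blind forecast of 40.0 kcal/mol for the barrier in electronic energy above the reactant at its lowest located minimum at ωB97M-V/def2-TZVP//B3LYP-D3(BJ)/def2-SVP in the gas phase lies 4.8 kcal/mol under the calculated value. The two sides of the step are separated by a reaction energy of 1.0 kcal/mol in electronic energy between the separate, relaxed molecules of the two sides at ωB97M-V/def2-TZVP//B3LYP-D3(BJ)/def2-SVP in the gas phase. As for the overall balance, the blind forecast of -12.0 kcal/mol for the reaction energy in electronic energy between the separate, relaxed molecules of the two sides at ωB97M-V/def2-TZVP//B3LYP-D3(BJ)/def2-SVP in the gas phase lies 13.0 kcal/mol under the calculated value.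

Now keep the structures and ask the other methods: on the geometries optimised at B3LYP-D3(BJ)/def2-SVP, the saddle point's and those of the minima on both sides, the barrier in electronic energy above the reactant at its lowest located minimum in the gas phase comes to 39.4 kcal/mol at B3LYP-D3(BJ)/def2-SVP, 46.5 kcal/mol at M06-2X/def2-TZVP, 47.0 kcal/mol at ωB97X-D/def2-SVP and 44.8 kcal/mol at ωB97M-V/def2-TZVP. Each of the other values can also be read as a shift from the first one. In electronic energy in the gas phase, the change from B3LYP-D3(BJ)/def2-SVP to M06-2X/def2-TZVP//B3LYP-D3(BJ)/def2-SVP raises the barrier, counted from the reactant at its lowest located minimum, by 7.1 kcal/mol. In electronic energy in the gas phase, the change from B3LYP-D3(BJ)/def2-SVP to ωB97X-D/def2-SVP//B3LYP-D3(BJ)/def2-SVP raises the barrier, counted from the reactant at its lowest located minimum, by 7.7 kcal/mol.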